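At the reactant end of the path stand two partners, the diazo compound `CCC=[N+]=[N-]` and the alkene `C=C(C)CC(=O)OC`. As drawn, the step runs `CC[CH:9]=[N+:1]=[N-:3].COC(=O)C[C:7](C)=[CH2:8]>>CC[C@@H:9]1[N:1]=[N:3][C@:7](C)(CC(=O)OC)[CH2:8]1`.

The step drawn here, read from left to right, is a 1,3-dipolar cycloaddition of a diazo compound to an alkene.

Start with the labels on the diazo compound. C9 carries an ethyl group and one hydrogen and is doubly bonded to N1. N1 bears the formal positive charge and is doubly bonded to N3, the terminal nitrogen, which bears the formal negative charge. On the alkene, C8 is a methylene end, doubly bonded to C7. C7 carries a methyl group and a methylene that bears the methyl ester group. In the drawing of this end, no bond joins the two molecules.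

The structure on the right of the arrow holds a ring of five atoms. Going round it, one meets C9, N1, N3, C7, C8, and then C9 again. Two bonds form: C9-C8, which joins the carbon of the diazo unit to the methylene end, and N3-C7, which joins the terminal nitrogen to the substituted alkene carbon. C9-N1 drops to a single bond, and C8-C7 drops to a single bond. N1-N3 is drawn double on both sides. C9 keeps its ethyl group, and C7 keeps its methyl group and its ester side chain.

The setting, unless another is named: electronic energy, B3LYP-D3(BJ)/def2-SVP, the gas phase, with a barrier measured from the complex of the two partners. The charges are IAO charges and the bond orders are of Wiberg's kind, in the IAO basis.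

How do C9-C8 and N3-C7 stand on the climb, and what energy goes with them there?

Once 26% of the stretch of the path in which the bonds change lies behind, the electronic energy at B3LYP-D3(BJ)/def2-SVP in the gas phase has come to 16.1 kcal/mol above the complex of the two partners; C9-C8 measures 2.29 Å (bond order 0.24), N3-C7 measures 2.49 Å (0.17).

Where does the transition state lie on this path?

The transition state comes at 36% of the stretch of the path in which the bonds change.

How high is that saddle point?

The saddle point carries a barrier of 17.3 kcal/mol at B3LYP-D3(BJ)/def2-SVP in the gas phase, in electronic energy, above the complex of the two partners. Beside it stands a barrier of 19.6 kcal/mol at ωB97M-V/def2-TZVP//B3LYP-D3(BJ)/def2-SVP in the gas phase, in electronic energy, above the complex of the two partners.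

And how far have the forming bonds come at the saddle point?

Early or late is judged here by the bond orders: on average the two forming bonds have come 33% of their way at the transition state (early under 40%, late over 60%), which makes it early; the place on the way, in per cent of the stretch, is a second measure. The path has a single stage.

On the other side of the saddle point, what stands between C9 and C8, and between N3 and C7?

Once 99% of the stretch of the path in which the bonds change lies behind, the electronic energy at B3LYP-D3(BJ)/def2-SVP in the gas phase has come to 19.7 kcal/mol below the complex of the two partners; C9-C8 measures 1.56 Å (bond order 0.97), N3-C7 measures 1.66 Å (0.86).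

The point at 99% of that stretch is not the path's end: its energy stands 7.0 kcal/mol above the minimum at the product end of the path. The calculation gives a -26.7 kcal/mol reaction energy at B3LYP-D3(BJ)/def2-SVP in the gas phase, in electronic energy, between the minima at the two ends of the path. B3LYP-D3(BJ)/def2-SVP puts this step's reaction energy too high: on the same geometries ωB97M-V/def2-TZVP gives -34.9 kcal/mol.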